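`CC[N+:1](=[CH2:9])[O-:5].Fc1cc(F)cc([C:6]#[N:8])c1`

I start with what stays the same. Both reactions use the same partner, `[N:8]#[C:6]c1cc(F)cc(F)c1`, a difluorophenyl ring carrying a cyano group. Both also bring the same reacting chain of C9, N1 and O5, and the cyano carbon C6 and nitrogen N8 are the atoms it meets. I write out the ethyl case: `CC[N+:1](=[CH2:9])[O-:5].Fc1cc(F)cc([C:6]#[N:8])c1>>CC[N:1]1[CH2:9][N:8]=[C:6](c2cc(F)cc(F)c2)[O:5]1`.

I read the bonds off that drawing. C9-N8 forms. O5-C6 forms. C9-N1 drops to a single bond. N8-C6 drops to a double bond. The chain and the cyano group close up, so a ring of five atoms appears, and the difluorophenyl ring stays outside it on C6.

Now the one change. In the second reaction the molecule on this side is `[CH2:9]=[N+:1]([O-:5])C1CC1`. The ethyl group on N1 has become a cyclopropyl group. N1 forms no new bond of its own. C9 and O5 each gain a bond, and both are attached directly to N1. The change therefore sits right next to both atoms that gain a bond, and on neither of them.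

What does it do to the barrier? I need energies now. The level is ωB97M-V/def2-TZVP//B3LYP-D3(BJ)/def2-SVP in the gas phase and the energies are given in electronic energy, unless something else is named; a barrier is counted from the separated molecules. In the calculation, from the cyclopropyl member to the ethyl member the barrier in electronic energy above the separated molecules at ωB97M-V/def2-TZVP//B3LYP-D3(BJ)/def2-SVP in the gas phase goes down by 1.2 kcal/mol, from 11.7 kcal/mol to 10.5 kcal/mol.

Next I look at each transition state. In each one the reacting atoms form a ring of five atoms. Bond orders are Wiberg bond orders in the IAO basis, at B3LYP-D3(BJ)/def2-SVP. The group on N1 has C9 on one side and O5 on the other, and I take their new bonds as a pair. How do C9-N8 and O5-C6 stand in the cyclopropyl member? At the transition state of the cyclopropyl member, O5-C6 and C9-N8 are about equally far along. And in the ethyl member? O5-C6 and C9-N8 are about equally far along at the transition state of the ethyl member.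

I set the two members side by side. The two members are about the same in the mean share of their change in bond order that the two forming bonds have made, the share of its change in bond order that C9-N8 has made, the share of its change in bond order that O5-C6 has made and the synchronicity, all at the transition state.

Where does each step end, once the ring is closed? Here, the reaction energy in electronic energy between the separate, relaxed molecules of the two sides at ωB97M-V/def2-TZVP//B3LYP-D3(BJ)/def2-SVP in the gas phase for the ethyl member, -30.4 kcal/mol, is higher than that for the cyclopropyl member, -31.5 kcal/mol.

One last look goes to the method that made the geometries, which has barriers of its own. The barrier in electronic energy above the separated molecules at B3LYP-D3(BJ)/def2-SVP in the gas phase for the cyclopropyl member, 8.6 kcal/mol, is higher than that for the ethyl member, 6.9 kcal/mol.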